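Look at the reaction and find the bonds that have to be made and broken: `CC[C:7](C[CH2:5][OH:8])=[O:9]>>CC[CH:7](C[CH:5]=[O:8])[OH:9]`. The bonds that change in this step: a carbon-hydrogen bond forms, a hydrogen-oxygen bond forms, a carbon-hydrogen bond breaks, a hydrogen-oxygen bond breaks, a carbon-oxygen single bond becomes a double bond and a carbon-oxygen double bond becomes a single bond; the members of its class, steps that start from one molecule, drawn from two public data sets and recomputed here, share this pattern. In the steps of one class the same bonds change and the same ones share an atom; the members have at most 10 non-hydrogen atoms. Now put labels on those bonds, and you have your list. C7-H5 forms and O9-H8 forms; C5-H5 breaks and O8-H8 breaks. C5-O8 rises to a double bond, and C7-O9 drops to a single bond. What are you starting from? A ketone with a primary alcohol on its chain: C7 is the carbonyl carbon, double-bonded to O9, with an ethyl group and a methylene as its other two neighbours. That methylene links C7 to C5, a second methylene, which bears H5, a further hydrogen and the hydroxyl oxygen O8, and O8 carries H8. What do the reacting atoms make at the saddle point? They form a ring of six atoms: C5, H5, C7, O9, H8 and O8. And the product? It is an aldehyde with a secondary alcohol: C5 is now the aldehyde carbon, holding O8 as its carbonyl oxygen and a single hydrogen, while C7 holds the former H5 and a new hydroxyl group, O9 with the former H8. The two barriers told here count from the minimum at the reactant end of the path; in this class one molecule passes through the saddle point; all at B3LYP-D3(BJ)/def2-SVP in the gas phase, the geometries and harmonic frequencies too. The energy that vibrations keep at absolute zero, the zero-point energy, differs between starting point and saddle point: that difference is added to the electronic barrier. This step's barrier: 56.4 kcal/mol in electronic energy, 51.6 kcal/mol with zero-point energy; the correction is -4.8 kcal/mol. Among 76 steps of this class the correction runs from -5.1 kcal/mol to -3.3 kcal/mol in four cases of five, with -4.2 kcal/mol as its median; the step told here lies inside that range. To estimate a further step of this class, take 4.2 kcal/mol off its electronic barrier and expect to be within 0.9 kcal/mol, as for at least four in five counted steps. For this step the median correction gives 52.2 kcal/mol, the computed barrier 51.6 kcal/mol: a gap of 0.6 kcal/mol, inside the margin.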